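Bonds to make, reading `FC(F)(F)C=[C:1]=[O:8].CC(C)[C:4](C)=[C:7]=O>>CC(C)[C@:4]1(C)/[C:1](=C/C(F)(F)F)[O:8][C:7]1=O`: C4-C1 and C7-O8. The step drawn here, read from left to right, is a [2+2] cycloaddition of two ketenes to a 4-alkylidene beta-lactone (the diketene type).

Note to self, sort the atoms out from the drawing. In the ketene with the trifluoromethyl group, C1 is the central carbon and O8 is its oxygen. C1 is double-bonded on its other side to the carbon that carries the trifluoromethyl group, and it keeps that double bond in the product, where it stands outside the ring. In the other ketene, C7 is the central carbon and C4 is the outer one, carrying a methyl and an isopropyl group. C7 keeps its own oxygen as a carbonyl group.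

Nothing is drawn as breaking outright. What goes instead is one double bond on each partner: C4-C7 drops to a single bond, and C1-O8 drops to a single bond. The product holds a four-membered ring. Going round it, the atoms are C4, C1, O8 and C7. C4 now bears four different groups and is a stereocentre.

Now walk the path from the reactant end. Here the level is B3LYP-D3(BJ)/def2-SVP in the gas phase, energies are told in electronic energy and a barrier is measured from the complex of the two partners, save where something else is named. Also, bond orders are Wiberg bond orders in the IAO basis.

Keep an eye on C4-C1 and C7-O8 from here on: at 1% of the stretch of the path in which the bonds change, the electronic energy at B3LYP-D3(BJ)/def2-SVP in the gas phase is 9.4 kcal/mol above the complex of the two partners, with C4-C1 at 2.55 Å (bond order 0.09), C7-O8 at 2.88 Å (0.02).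

How high is the climb? It comes out as a barrier of 19.5 kcal/mol in electronic energy above the complex of the two partners at B3LYP-D3(BJ)/def2-SVP in the gas phase. Beside it stands a barrier of 16.7 kcal/mol in electronic energy above the complex of the two partners at ωB97M-V/def2-TZVP//B3LYP-D3(BJ)/def2-SVP in the gas phase.

Where does the transition state lie? Judged by how far the bond changes have come at the transition state, 42% on average (under 40% early, over 60% late), the transition state is central; the per cent of the stretch says where it lies on the way, which is another measure. Counted along the stretch, 53% of the stretch of the path in which the bonds change lies before the transition state.

Which of the two new bonds has come further there? At the transition state, C4-C1 is further along than C7-O8.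

Do the two new bonds change together or one after the other? Along the path C4-C1 changes before C7-O8. The path runs in one stage.

At what point of the stretch does each new bond reach the midpoint of its change? C4-C1 has made half of its change by 41% of the stretch of the path in which the bonds change, and C7-O8 has made half of its change by 76% of that stretch.

Back to C4-C1 and C7-O8 once more, now with the ring atoms in view: at 98% of the stretch of the path in which the bonds change, the electronic energy at B3LYP-D3(BJ)/def2-SVP in the gas phase is 7.0 kcal/mol below the complex of the two partners, with C4-C1 at 1.52 Å (bond order 0.95), C7-O8 at 1.46 Å (0.88).

Careful: the point at 98% of that stretch is not the path's end: its energy stands 17.7 kcal/mol above the minimum at the product end of the path. The calculation gives a reaction energy of -24.7 kcal/mol in electronic energy between the minima at the two ends of the path at B3LYP-D3(BJ)/def2-SVP in the gas phase.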